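`CCC(=O)[N-:9][N+:4](C)=[CH2:8].CC(=O)[C:1]#[CH:6]`

Let us start with what hangs on the atoms that react. N9 carries the negative charge and an acyl group. Its neighbour N4 carries the positive charge and a methyl group, and it is double-bonded to the methylene end C8. In the other molecule, C1 bears an acetyl group, and C6 is the terminal carbon of the triple bond, with one hydrogen.

We write the step out: `CCC(=O)[N-:9][N+:4](C)=[CH2:8].CC(=O)[C:1]#[CH:6]>>CCC(=O)[N:9]1[N:4](C)[CH2:8][CH:6]=[C:1]1C(C)=O`.

The step drawn here, read from left to right, is a 1,3-dipolar cycloaddition of an azomethine imine to an alkyne.

C8-C6 forms and N9-C1 forms. Then C8-N4 drops to a single bond and C6-C1 drops to a double bond. The product carries a five-membered ring.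

How high should the barrier be from these structures alone? The forecaster reasoned that a reactive dipole and an acetyl-bearing alkyne should favour a low barrier. Against that, the forecaster reasoned that the acyl group on N9 should damp the dipole. It judged the electronic matching imperfect because N9 would attach to the internal carbon C1. It concluded that the barrier should come from the balance of these two sides. For the reaction energy, the forecaster reasoned that two new sigma bonds and a conjugated double bond would replace a triple bond and the delocalized dipole. It expected a strong release of energy, and the loss of charge separation should add to that.

Before any number, a word on terms: unless something else is named, an energy here is an electronic energy at ωB97M-V/def2-TZVP on geometries from B3LYP-D3(BJ)/def2-SVP in the gas phase and a barrier is counted from the separated molecules. For the step itself we get a barrier of 6.7 kcal/mol in electronic energy above the separated molecules at ωB97M-V/def2-TZVP//B3LYP-D3(BJ)/def2-SVP in the gas phase.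

The blind forecast of 13.0 kcal/mol for the barrier in electronic energy above the separated molecules at ωB97M-V/def2-TZVP//B3LYP-D3(BJ)/def2-SVP in the gas phase was 6.3 kcal/mol too high.

Now we go through the kinds of energy. Zero-point energy is the vibrational energy that a molecule keeps even in its lowest state. With it included we have a barrier of 7.8 kcal/mol in electronic energy with zero-point energy above the separated molecules at ωB97M-V/def2-TZVP//B3LYP-D3(BJ)/def2-SVP in the gas phase. Enthalpy comes next, at a barrier of 7.4 kcal/mol in enthalpy above the separated molecules at ωB97M-V/def2-TZVP//B3LYP-D3(BJ)/def2-SVP in the gas phase. Free energy gives a barrier of 21.5 kcal/mol in free energy (harmonic, 1 atm) above the separated molecules at ωB97M-V/def2-TZVP//B3LYP-D3(BJ)/def2-SVP in the gas phase. Treating the low modes after Grimme, we write down a barrier of 21.7 kcal/mol in free energy (low modes after Grimme, 1 atm) above the separated molecules at ωB97M-V/def2-TZVP//B3LYP-D3(BJ)/def2-SVP in the gas phase. Changing the standard state gives a barrier of 19.6 kcal/mol in free energy (harmonic, 1 M) above the separated molecules at ωB97M-V/def2-TZVP//B3LYP-D3(BJ)/def2-SVP in the gas phase. The low modes after Grimme, in that same standard state, give a barrier of 19.8 kcal/mol in free energy (low modes after Grimme, 1 M) above the separated molecules at ωB97M-V/def2-TZVP//B3LYP-D3(BJ)/def2-SVP in the gas phase.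

So far every count has started from the separated molecules. What if we start from the complex that the two partners form? From there the saddle point stands at a barrier of 12.5 kcal/mol in electronic energy above the complex of the two partners at ωB97M-V/def2-TZVP//B3LYP-D3(BJ)/def2-SVP in the gas phase. The same zero in free energy gives a barrier of 14.7 kcal/mol in free energy (harmonic, 1 M) above the complex of the two partners at ωB97M-V/def2-TZVP//B3LYP-D3(BJ)/def2-SVP in the gas phase.

Where does the step lead? It has a reaction energy that comes to -66.6 kcal/mol in electronic energy between the separate, relaxed molecules of the two sides at ωB97M-V/def2-TZVP//B3LYP-D3(BJ)/def2-SVP in the gas phase.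

The blind forecast of -52.0 kcal/mol for the reaction energy in electronic energy between the separate, relaxed molecules of the two sides at ωB97M-V/def2-TZVP//B3LYP-D3(BJ)/def2-SVP in the gas phase was 14.6 kcal/mol too high.

It also has a reaction energy that comes to -54.3 kcal/mol in electronic energy between the minima at the two ends of the path at ωB97M-V/def2-TZVP//B3LYP-D3(BJ)/def2-SVP in the gas phase.

We can write beside it a reaction energy that comes to -52.1 kcal/mol in electronic energy between the minima at the two ends of the path at B3LYP-D3(BJ)/def2-SVP in the gas phase.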